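Student: How high is the barrier when `CC(C)(C)NC(O)O` splits into three molecules, and how close could someone come who had only the drawings?

Begin with what the forecaster could see, and what not. It had the drawn structures, the list of bonds that change, the level of theory and the medium. It had no number from the calculation.

The drawings themselves say a good deal. The labelled reaction is `C[C:7](C)([NH:3][CH:9](O)O)[CH3:1]>>C[C:7](C)=[CH2:1].O[C:9](O)=[NH:3].[H][H]`. In the reactant, C7 bears two methyl groups, the methyl carbon C1 and the nitrogen N3. N3 is bonded to C9, which bears two hydroxyl groups and H9. The products are `[CH2:1]=[C:7](C)C`, `[NH:3]=[C:9](O)O` and `[H][H]`. Between reactant and products, C1-H1 breaks, C9-H9 breaks and C7-N3 breaks, while H9-H1 forms. C7-C1 rises to a double bond, and C9-N3 rises to a double bond. The atoms H1, C1, C7, N3, C9 and H9 close a ring of six at the transition state.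

Now the reasoning from the structures alone. The forecaster reasoned that two bonds from carbon to hydrogen would have to stretch before the new bond between the hydrogens could repay anything. It thought that C7-N3 would be giving way alongside them. The forecaster judged that the methyl groups on C7 and the hydroxyl groups on C9 would offer only limited help. The forecaster concluded that the barrier should be of the kind seen for thermal loss of dihydrogen. On the look of the saddle point, the forecaster argued that the pi bonds would appear only as the sigma bonds gave out. It assumed that the overall energy change would be close to even or mildly unfavourable, so it expected a central transition state. The forecaster expected C1-H1 to be clearly stretched there. It reasoned that C7-N3 should be stretched further, since the tertiary carbon would flatten readily toward the alkene.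

Next, the geometry of the saddle point. The calculation gives H9-H1 at 0.94 Å and C1-H1 at 1.39 Å and C7-N3 at 2.32 Å and C9-H9 at 1.49 Å at the transition state. For what follows, by bond order is meant the Wiberg bond order in the IAO basis, by charge the IAO charge, at B3LYP-D3(BJ)/def2-SVP on the data set's geometries. On how much each bond has changed: C1-H1 has made 55% of its change in bond order at the transition state, and C7-N3 has made 69% of its change in bond order. For the two bonds that involve H9, C9-H9 has made 60% of its change in bond order, and H9-H1 has made 45% of its change in bond order. Over the whole set, the four forming and breaking bonds have made 58% of their change in bond order on average. For the two bonds that become double, the calculation gives a C7-C1 bond order of 1.43 and a C9-N3 bond order of 1.48.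

Your question was about energy, and that needs a convention: the level is B3LYP-D3/TZVP in the gas phase and the energies are given in electronic energy, unless something else is named; a barrier is counted from the reactant as the data set optimised it on its own. Bond orders and charges are ours, at B3LYP-D3(BJ)/def2-SVP on the geometries of the RGD1 data set; the energies are that set's own, at B3LYP-D3/TZVP; the set assigned the saddle point to this reaction with a trained classifier, and it reports no path followed from it at a DFT level. For the forward step the calculation gives a 77.5 kcal/mol barrier in electronic energy at B3LYP-D3/TZVP in the gas phase (above the reactant as the data set optimised it on its own). Between the two sides it gives a 43.0 kcal/mol reaction energy in electronic energy at B3LYP-D3/TZVP in the gas phase (between the molecules of the two sides, each as the data set optimised it on its own). At this level and counted this way, the reaction lies further uphill than the forecaster's guess of close to even or mildly unfavourable. For the way back there is a reverse barrier in electronic energy at B3LYP-D3/TZVP in the gas phase (above the separate products, each as the data set optimised it on its own) that comes to 34.5 kcal/mol.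

That leaves the verdicts, item by item. On the character of the saddle point: the blind forecast that the transition state would be central holds: the transition state is central. On the bond from the methyl carbon to its hydrogen: the blind forecast of 1.40 Å for C1-H1 at the transition state is 0.01 Å longer than the calculated value and counts as a hit. On the bond from the tertiary carbon to nitrogen: the forecast of 2.05 Å for C7-N3 is 0.27 Å shorter than the calculated value. On the barrier: the blind forecast of 68.0 kcal/mol for the barrier in electronic energy at B3LYP-D3/TZVP in the gas phase (above the reactant as the data set optimised it on its own) lies 9.5 kcal/mol under the calculated value.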